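I start with the atoms that will react. The azide is `COC(=O)[N:3]=[N+:7]=[N-:9]`. N3 carries the ester group, N7 is the middle nitrogen, and N9 is the bare end. The alkyne is `COC[C:2]#[C:1]C`. C1 carries a methyl group. C2 carries a methoxymethyl group. Neither carbon of the triple bond has a hydrogen on it. Both partners have two ends that differ, and that is all I need for a fork.

I write the first way down. Path 1 is `COC(=O)[N:3]=[N+:7]=[N-:9].COC[C:2]#[C:1]C>>COC[c:2]1[n:9][n:7][n:3](C(=O)OC)[c:1]1C`. N3-C1 forms and N9-C2 forms. The nitrogen with the ester group lands next to the carbon with the methyl group. I write the second way down. Path 2 is `COC(=O)[N:3]=[N+:7]=[N-:9].COC[C:2]#[C:1]C>>COC[c:2]1[n:3](C(=O)OC)[n:7][n:9][c:1]1C`. N3-C2 forms and N9-C1 forms. Now the nitrogen with the ester group lands next to the carbon with the methoxymethyl group. The products are `COC[c:2]1[n:9][n:7][n:3](C(=O)OC)[c:1]1C` and `COC[c:2]1[c:1](C)[n:9][n:7][n:3]1C(=O)OC`. Each is a five-membered ring of three nitrogens and two carbons. Two bonds form on each path. No atom leaves. C1-C2, N3-N7 and N7-N9 all stay in place as ring bonds in both products.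

A forecaster looking only at these drawings would have to pick a side. The forecaster reasoned that the ester group on N3 would share its plane with the group on the carbon it bonds to. The forecaster expected that the small methyl group on C1 would be a kinder neighbour for the ester group than the methoxymethyl group on C2. It thought that path 2 would also bring the ether oxygen close to the carbonyl oxygen. It reasoned that their lone pairs would repel. The forecaster expected that path 1 would have the lower barrier.

I fix my terms here: energies are given in electronic energy at ωB97M-V/def2-TZVP//B3LYP-D3(BJ)/def2-SVP in the gas phase and a barrier is counted from the separated molecules, unless something else is named. The blind forecast that path 1 would have the lower barrier does not hold: the barrier in electronic energy above the separated molecules at ωB97M-V/def2-TZVP//B3LYP-D3(BJ)/def2-SVP in the gas phase on path 1, 19.8 kcal/mol, and that on path 2, 20.3 kcal/mol, are about the same.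

I go inside the saddle points now. On both paths the reacting atoms form a ring of five atoms. I fix one more term: the bond orders are of Wiberg's kind, in the IAO basis and the charges are IAO charges, at B3LYP-D3(BJ)/def2-SVP. I take the new bonds of the first fork. N3-C1 has made 18% of its change in bond order at the transition state of path 1, and N9-C2 has made 24% of its change in bond order. I do the same for the second fork. N3-C2 has made 20% of its change in bond order at the transition state of path 2, and N9-C1 has made 24% of its change in bond order. The transition state is early in both paths.

I set the two barriers side by side. The barrier in electronic energy above the separated molecules at ωB97M-V/def2-TZVP//B3LYP-D3(BJ)/def2-SVP in the gas phase of path 2 and that of path 1 lie 0.5 kcal/mol apart, which counts as about the same. I commit to that: path 1 and path 2 lie too close to name a winner.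

Now the charges, one question at a time. I begin at the azide ends. The two paths are about the same in the charge on N3 and the charge on N9, all at the transition state. The alkyne carbons come next. I read a charge of 0.03 e on C1 at the transition state of path 1 beside a charge of -0.09 e on C2. On the other fork I read a charge of -0.02 e on C2 at the transition state of path 2 beside a charge of -0.04 e on C1.

I move on to the two ring products. The reaction energy in electronic energy between the separate, relaxed molecules of the two sides at ωB97M-V/def2-TZVP//B3LYP-D3(BJ)/def2-SVP in the gas phase on path 2, -65.8 kcal/mol, is higher than that on path 1, -67.6 kcal/mol.

One more view of the same saddle points remains. The barrier in electronic energy above the separated molecules at B3LYP-D3(BJ)/def2-SVP in the gas phase on path 1, 13.0 kcal/mol, and that on path 2, 13.6 kcal/mol, are about the same.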